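Three bonds have to be dealt with in `C[C:4](N)([N:9]=O)[CH2:5][CH3:1]`: C1-N9 forms, while C5-C1 breaks and C4-N9 breaks. The bond C4-C5, single in the reactant, rises to a double bond.

What do the drawn structures say about the atoms involved? C4 is a carbon with four different partners: a methyl group, an amino group, the nitroso nitrogen N9 and the methylene carbon C5. C5 carries the terminal methyl carbon C1. The methyl group has to leave C5 and arrive at N9, and N9 has to let go of C4. What is left on one side is the enamine `C=C(C)N`, and on the other side nitrosomethane, `CN=O`. The whole change is `C[C:4](N)([N:9]=O)[CH2:5][CH3:1]>>C[C:4](N)=[CH2:5].O=[N:9][CH3:1]`.

Which atoms take part at the saddle point? C1, C5, C4 and N9 are linked in a chain in the reactant, and the new bond joins the two ends of that chain. The reacting atoms form a ring of four atoms at the transition state.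

Three questions remain open. How many stages does the path have? Where on it does the transition state lie? How high is the barrier?

Two conventions are needed for what comes next. On the bonds, bond orders are Wiberg bond orders in the IAO basis and charges are IAO charges. On the energies, unless something else is named, an energy here is an electronic energy at B3LYP-D3(BJ)/def2-SVP in the gas phase, and a barrier is counted from the minimum at the reactant end of the path.

As for the number of stages, the path has a single stage.

Where do the four atoms stand on the way up? The things to look at are the distance from the methyl carbon to the nitroso nitrogen and the two bonds that have to go. In the calculation, 26% into the stretch of the path in which the bonds change, the electronic energy at B3LYP-D3(BJ)/def2-SVP in the gas phase stands at 55.9 kcal/mol above the minimum at the reactant end of the path; C1-N9 is 2.21 Å long (bond order 0.18), C5-C1 is 2.03 Å long (0.77), C4-N9 is 1.79 Å long (0.65).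

Where is the top? Along the computed path, the transition state comes at 45% of the stretch of the path in which the bonds change. On its character, judged by how far the bond changes have come, the transition state is central.

How far into the stretch does each bond come to the midpoint of its own change? For the bond to the departing methyl group, C5-C1 reaches half of its change at 39% of the stretch of the path in which the bonds change. For the bond that holds the nitroso group, C4-N9 reaches half of its change at 45% of that stretch. For the new bond, C1-N9 reaches half of its change at 48% of that stretch.

How high is the top? The path's own level yields a barrier of 66.1 kcal/mol in electronic energy above the minimum at the reactant end of the path at B3LYP-D3(BJ)/def2-SVP in the gas phase. A single-point energy on the same geometries yields a barrier of 75.9 kcal/mol in electronic energy above the minimum at the reactant end of the path at ωB97M-V/def2-TZVP//B3LYP-D3(BJ)/def2-SVP in the gas phase.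

What remains to be looked at is the product end, where the methyl carbon sits on nitrogen and the two fragments part. There, 98% into the stretch of the path in which the bonds change, the electronic energy at B3LYP-D3(BJ)/def2-SVP in the gas phase stands at 31.9 kcal/mol above the minimum at the reactant end of the path; C1-N9 is 1.57 Å long (bond order 0.94), C5-C1 is 2.68 Å long (0.01), C4-N9 is 2.36 Å long (0.07).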